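`CCO[C:2]1=[CH:5][C:6](=O)[CH2:8]1`

The bonds to be made and broken lie among C2, C5, C6 and C8 of `CCO[C:2]1=[CH:5][C:6](=O)[CH2:8]1>>CCO[C:2]([CH:5]=[C:6]=O)=[CH2:8]`. As drawn, from left to right, this step is an electrocyclic ring opening of a cyclobutenone to a vinylketene. The reactant `CCO[C:2]1=[CH:5][C:6](=O)[CH2:8]1` is a four-membered carbocycle: C2 is joined to C5 by a double bond, C5 to the carbonyl carbon C6, C6 to the methylene carbon C8, and C8 back to C2. C2 carries an ethoxy group through its oxygen, C5 one hydrogen, C6 its carbonyl oxygen and C8 two hydrogens. The product `[CH2:8]=[C:2]([CH:5]=[C:6]=O)OCC` is an open chain. C6-C8 breaks, and no pair of atoms apart in the reactant becomes bonded. C6-C5 rises to a double bond, and C6 then stands between two double bonds, one to C5 and one to oxygen. C2-C8 rises to a double bond, with C8 as a methylene end. C5-C2 drops to a single bond, the link between the two unsaturated parts of the chain. A reaction energy is the difference between the reactant and the product, each at its lowest located minimum; one set of geometries, optimised at B3LYP-D3(BJ)/def2-SVP, serves both levels; the comparison is of electronic energies in the gas phase. From M06-2X/def2-TZVP to ωB97M-V/def2-TZVP this step's reaction energy goes from 0.8 kcal/mol to 2.6 kcal/mol: the reaction energy shifts by +1.8 kcal/mol. Among the 919 steps counted for this class, shifts run from +2.0 kcal/mol to +3.1 kcal/mol in eight cases of ten, with a median of +2.5 kcal/mol; this step, one of those counted, lies under that span. On a further step of the class, the reaction energy at ωB97M-V/def2-TZVP is estimated as the one at M06-2X/def2-TZVP plus 2.5 kcal/mol, usually to within 0.6 kcal/mol (how far that span reaches from its median); it is the shift's spread that the margin measures: how near either level comes to the true value is another matter. On this step: 0.8 kcal/mol plus 2.5 kcal/mol gives 3.3 kcal/mol; the value computed at ωB97M-V/def2-TZVP is 2.6 kcal/mol, a gap of 0.7 kcal/mol, outside the margin.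

How often such an estimate holds was counted on some computed cases of the class; for further cases it may hold less often.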